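What has to happen to the atoms in `O=[C:2]=[CH:5]C(F)(F)F.C1CO[CH:6]=[CH:9]C1>>O=[C:2]1[C@H:5](C(F)(F)F)[C@@H:6]2OCCC[C@H:9]12`, and how high is the barrier on the way?

Two bonds have to be made, C5-C6 and C2-C9. Two more bonds change as well: C5-C2 drops to a single bond, and C9-C6 drops to a single bond. The step drawn here, read from left to right, is a [2+2] cycloaddition of a ketene with an alkene to a cyclobutanone.

Let us take the two molecules in turn. In the ketene, C2 is the central carbon, with a double bond to oxygen on one side and a double bond to C5 on the other. C5 carries one hydrogen and the trifluoromethyl group.

The other molecule is a six-membered ring with one oxygen in it, and C6 and C9 are the two carbons of its only double bond. C6 is bonded to the ring oxygen and bears one hydrogen. C9 bears one hydrogen and a methylene group, and three methylene groups in a row link it round to the ring oxygen.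

Now look at how the ends are paired. C5, the carbon with the trifluoromethyl group, bonds to C6, the carbon on the ring oxygen. C2 bonds to C9. Nothing leaves, and no hydrogen changes its place, so every atom of both molecules is still there in the product.

What is new in the product is a four-membered ring of C2, C5, C6 and C9, which shares C9-C6 with the six-membered ring. C2 is a ketone carbon, holding its oxygen and bonded to C5 and C9. C5 now bears its hydrogen and the trifluoromethyl group between C2 and C6. C5, C6 and C9 are each drawn as a stereocentre.

Both barriers count from the separated molecules, at B3LYP-D3(BJ)/def2-SVP, with geometries and harmonic frequencies of that level, as ideal gases at 298.15 K and 1 atm each; in this class two molecules meet at the saddle point. A Gibbs free energy of activation adds to the electronic barrier the changes in zero-point energy, thermal enthalpy and, times minus the temperature, entropy. 8.1 kcal/mol in electronic energy, 24.1 kcal/mol in free energy: a correction of +16.0 kcal/mol. Two molecules become one unit at the saddle point, so free motion turns into vibration: the entropy term alone comes to +14.7 kcal/mol. 86 reactions of the class are counted: their median correction is +14.1 kcal/mol, and four of five run from +12.9 kcal/mol to +14.9 kcal/mol; here it lies over that range. For a further reaction of the class: its electronic barrier plus 14.1 kcal/mol, margin 1.2 kcal/mol: enough in at least four of five counted reactions. Here: 8.1 kcal/mol plus 14.1 kcal/mol makes 22.2 kcal/mol, against 24.1 kcal/mol computed: 1.9 kcal/mol apart, outside the margin.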